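Begin with what the drawings settle. One member runs `CC(C)(C)[C@@H:9]([F:2])[CH2:6][SiH3:8]>>CC(C)(C)[CH:9]=[CH2:6].[F:2][SiH3:8]`, the other `COC(=O)c1ccc([C@@H:9]([F:2])[CH2:6][SiH3:8])cc1>>COC(=O)c1ccc([CH:9]=[CH2:6])cc1.[F:2][SiH3:8]`. In both, F2 sits on C9, Si8 sits on C6, and C6 is bonded to C9. Si8-F2 forms, while Si8-C6 and C9-F2 break, and C6-C9 rises to a double bond. The one change stands directly on C9, a reacting atom: a tert-butyl group in one member, a 4-(methoxycarbonyl)phenyl group in the other.

What does that change do to the barrier? The forecaster reasoned that C9 would take on partial positive character as its bond to fluorine stretched. Any group on C9 able to share electron density with that centre should lower the barrier. The ring should do this through its pi system, and the para ester should trim that help without cancelling it. The tert-butyl group would offer only weak inductive donation. The forecaster concluded that the 4-(methoxycarbonyl)phenyl member would have the lower barrier and guessed a figure for the gap.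

Barriers are counted from the reactant at its lowest located minimum; unless something else is named they are given in electronic energy, in the gas phase, at ωB97M-V/def2-TZVP//B3LYP-D3(BJ)/def2-SVP. The blind forecast that the 4-(methoxycarbonyl)phenyl member would have the lower barrier does not hold: the barrier in electronic energy above the reactant at its lowest located minimum at ωB97M-V/def2-TZVP//B3LYP-D3(BJ)/def2-SVP in the gas phase for the 4-(methoxycarbonyl)phenyl member, 31.0 kcal/mol, is higher than that for the tert-butyl member, 29.6 kcal/mol. As for the size of the difference, the blind forecast of 4.0 kcal/mol for the gap by which the 4-(methoxycarbonyl)phenyl member would lie below the other, both barriers taken in electronic energy above the reactant at its lowest located minimum at ωB97M-V/def2-TZVP//B3LYP-D3(BJ)/def2-SVP in the gas phase, came out 5.4 kcal/mol too large. With the swap on C9, the barrier in electronic energy above the reactant at its lowest located minimum at ωB97M-V/def2-TZVP//B3LYP-D3(BJ)/def2-SVP in the gas phase of the 4-(methoxycarbonyl)phenyl member lies 1.4 kcal/mol above that of the tert-butyl member.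

What has to be known next is how the two transition states are built. The charges are IAO charges and the bond orders are of Wiberg's kind, in the IAO basis, at B3LYP-D3(BJ)/def2-SVP. Which bond deserves the opening question? The group stands on C9, and the breaking bond there is C9-F2. C9-F2 at the transition state of the 4-(methoxycarbonyl)phenyl member, 1.93 Å, is shorter than that bond at the transition state of the tert-butyl member, 1.97 Å. Does the charge on the departing fluorine differ as well? The charge on F2 at the transition state of the tert-butyl member, -0.54 e, is more negative than that at the transition state of the 4-(methoxycarbonyl)phenyl member, -0.51 e.

And the two bonds at silicon? The optimised structures have 1.87 Å for Si8-F2 and 2.09 Å for Si8-C6 and 1.97 Å for C9-F2 at the transition state of the tert-butyl member, and 1.88 Å for Si8-F2 and 2.07 Å for Si8-C6 and 1.93 Å for C9-F2 at the transition state of the 4-(methoxycarbonyl)phenyl member. Across these bonds and the carbon and silicon charges, the two members are about the same in the Si8-F2 distance, the Si8-C6 distance, the charge on Si8, the charge on C6 and the charge on C9, all at the transition state.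

How do the breaking bonds stand within each member? C9-F2 is further along than Si8-C6 at the transition state of the tert-butyl member, and at the transition state of the 4-(methoxycarbonyl)phenyl member, Si8-C6 is less advanced than C9-F2. Where on the path does the saddle point sit? The transition state is central in both members.

Where does the step end? The reaction energy in electronic energy between the separate, relaxed molecules of the two sides at ωB97M-V/def2-TZVP//B3LYP-D3(BJ)/def2-SVP in the gas phase for the 4-(methoxycarbonyl)phenyl member, -14.2 kcal/mol, is lower than that for the tert-butyl member, -11.4 kcal/mol.

And the barriers from the geometry calculation? The barrier in electronic energy above the reactant at its lowest located minimum at B3LYP-D3(BJ)/def2-SVP in the gas phase for the tert-butyl member, 32.2 kcal/mol, and that for the 4-(methoxycarbonyl)phenyl member, 32.2 kcal/mol, are about the same.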